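Put yourself in the forecaster's seat. You have the drawn structures, the list of bonds that change, the level and the medium, and you have no number of the calculation: no energy, no length, no bond order. This is the reaction you see: `CC(=O)c1ccc([C:5]2=[C:6](C)[CH2:2][C:3](=[O:4])[CH2:7]2)cc1>>CC(=O)c1ccc([C:5]([C:6](C)=[CH2:2])=[CH2:7])cc1.[C-:3]#[O+:4]`. The step drawn here, read from left to right, is a cheletropic loss of carbon monoxide from a cyclic ketone to a diene.

Read the left side with me. The reactant is a ketone in a five-membered ring. The carbonyl carbon C3 carries O4 and is joined to the two methylene carbons C2 and C7. C2 is joined to C6, which bears a methyl group, and C7 is joined to C5, which bears the aryl ring with its para acetyl group. C5 and C6 share the ring double bond. Now the right side: C2-C3 and C7-C3 break, C6-C5 drops to a single bond, C2-C6 and C5-C7 rise to double bonds, and C3 and O4 leave as carbon monoxide.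

What would a forecaster make of that? The forecaster reasoned that a stretching C2-C3 would send its developing radical or carbanionic character from C2 across C6 into C5. There the aryl ring should take it up, and the para acetyl group should extend that delocalization. The forecaster argued that a stretching C7-C3 would leave the character on C7 and C6, with only the methyl group to help. It expected the aryl ring to contribute little at that end. It concluded that C2-C3 should be the longer bond at the transition state and C7-C3 the shorter one.

And the cost? The forecaster judged that two carbon-carbon single bonds would be traded for only a conjugated diene and the triple-bond character of carbon monoxide. It expected a strongly uphill step and drew its figure for the barrier from that. The transition state should then resemble the products, with both bonds long, the ring nearly opened and the diene largely formed. The forecaster concluded that the transition state would be late.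

Now open the calculation. What kind of point are you looking at? The saddle has a single imaginary frequency of 505i cm-1, and the path runs in one stage.

Take the two breaking bonds one at a time. For C2-C3, the computed path has C2-C3 at 1.53 Å at the reactant end of the path and C2-C3 at 2.17 Å at the transition state. The forecast of 2.35 Å for C2-C3 came out 0.18 Å too long. Move to the other side of the ring. The optimised structures have C7-C3 at 1.53 Å at the reactant end of the path and C7-C3 at 2.07 Å at the transition state. The forecast of 2.10 Å for C7-C3 came out 0.03 Å too long, which counts as a hit. Set the two side by side: C2-C3 at the transition state, 2.17 Å, is longer than C7-C3, 2.07 Å. And how does the motion over the saddle divide between them? C2-C3 makes up 43% of the stretching of the two breaking bonds in the imaginary mode, and C7-C3 makes up 57% of the stretching of the two breaking bonds in the imaginary mode.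

How high does the climb go? Energies are given in electronic energy at ωB97M-V/def2-TZVP//B3LYP-D3(BJ)/def2-SVP in the gas phase, unless something else is named, and a barrier is counted from the reactant at its lowest located minimum. With the saddle point and the minima on both sides kept as optimised at B3LYP-D3(BJ)/def2-SVP, the barrier in electronic energy above the reactant at its lowest located minimum in the gas phase comes to 56.1 kcal/mol at B3LYP-D3(BJ)/def2-SVP, 57.1 kcal/mol at M06-2X/6-31G(d), 55.6 kcal/mol at M06-2X/def2-TZVP, 59.6 kcal/mol at PBE0-D3(BJ)/def2-TZVP and 57.7 kcal/mol at ωB97M-V/def2-TZVP. The blind forecast of 44.0 kcal/mol for the barrier in electronic energy above the reactant at its lowest located minimum at ωB97M-V/def2-TZVP//B3LYP-D3(BJ)/def2-SVP in the gas phase came out 13.7 kcal/mol too low. And the two sides of the equation? Here the calculation has a reaction energy of 26.7 kcal/mol in electronic energy between the separate, relaxed molecules of the two sides at ωB97M-V/def2-TZVP//B3LYP-D3(BJ)/def2-SVP in the gas phase.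

One question remains: what does the transition state look like in its bonding? Charges are IAO charges and bond orders are Wiberg bond orders in the IAO basis, at B3LYP-D3(BJ)/def2-SVP. The saddle point has C2-C3 with a bond order of 0.38 at the transition state and C7-C3 with a bond order of 0.43. The carbon skeleton of the diene has C2-C6 with a bond order of 1.43, C5-C7 with a bond order of 1.38 and C6-C5 with a bond order of 1.33. In the departing fragment you read C3-O4 with a bond order of 2.25. How do you turn those orders into progress? C2-C3 stands at 61% of its change in bond order, and C7-C3 stands at 56% of its change in bond order. The two breaking bonds have made 58% of their change in bond order on average, and the saddle point has a synchronicity of 0.95 at the transition state. The blind forecast that the transition state would be late does not hold: this is a central transition state.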